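Bonds to make and break in `O=C1CC[N+:7](=[CH2:3])[N-:9]1.CO[C:6]#[C:2]C>>CO[C:6]1=[C:2](C)[CH2:3][N:7]2CCC(=O)[N:9]21`: C3-C2 and N9-C6 form, and no bond breaks outright. The step drawn here, read from left to right, is a 1,3-dipolar cycloaddition of an azomethine imine to an alkyne. Notes on the partners, for later. The azomethine imine `[CH2:3]=[N+:7]1CCC(=O)[N-:9]1` is a five-membered ring of a carbonyl carbon, two methylene carbons, N7 and N9. N7 carries the positive formal charge and a double bond to C3, a methylene end outside the ring. N9 carries the negative formal charge and is bonded to N7 and to the carbonyl carbon. The alkyne `C[C:2]#[C:6]OC` has a methoxy group on C6 and a methyl group on C2. On the way to `CO[C:6]1=[C:2](C)[CH2:3][N:7]2CCC(=O)[N:9]12`, C3-N7 drops to a single bond, and C2-C6, triple in the alkyne, is a double bond in the product. Both formal charges are gone from the product. C6 ends up holding the methoxy oxygen and N9, and C2 holds the methyl group and C3. The product is bicyclic: a new five-membered ring of C6, C2, C3, N7 and N9 shares N7 and N9 with the original ring. Nothing was optimised in a solvent model: the gas-phase geometries are kept, and the energy in such a model is computed on them as they are; as its zero a barrier has the separated molecules; all barriers rest on electronic energies from B3LYP-D3(BJ)/def2-SVP. This step has a barrier of 8.6 kcal/mol in a conductor-like polarizable continuum model of acetonitrile and one of 8.3 kcal/mol in the SMD (solvation model based on density) continuum model of acetonitrile; that makes a shift of -0.3 kcal/mol. Looking at all 207 counted steps of this class, the barrier shifts by a median of -0.7 kcal/mol, in eight of ten steps by -1.3 kcal/mol to -0.3 kcal/mol; this step is one of the counted; it lies at the upper edge of that span. Should a further step of the class come up, its barrier in the conductor-like model of acetonitrile less 0.7 kcal/mol stands for the one in the SMD model of acetonitrile, in most cases within 0.6 kcal/mol, the span's greatest distance from the median; the margin is as wide as the shift scatters in the class and says nothing of a model's accuracy; the margin of this class is larger than half of its median shift (0.6 kcal/mol against 0.7 kcal/mol): in eight of ten counted steps the barrier shifts the same way, by -1.3 kcal/mol at one end and -0.3 kcal/mol at the other. For the step at hand, 8.6 kcal/mol less 0.7 kcal/mol gives 7.9 kcal/mol; computed in the SMD model of acetonitrile, the barrier is 8.3 kcal/mol, so that 0.4 kcal/mol lies between the two, inside the margin; without the 0.7 kcal/mol of the rule the gap is 0.3 kcal/mol, the smaller of the two: here the 0.7 kcal/mol takes the estimate further off.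

How often such an estimate holds was counted on some computed cases of the class; for further cases it may hold less often.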